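`CC[C:4](=[O:6])/[C:1](c1ccccn1)=[C:2](/C)[O:3][SiH3:7]`

Here is the step; read its groups off the drawing: an ethyl group on C4, a methyl group on C2, a pyridine ring on C1 and a silyl group on O3: `CC[C:4](=[O:6])/[C:1](c1ccccn1)=[C:2](/C)[O:3][SiH3:7]>>CC/[C:4]([O:6][SiH3:7])=[C:1](\c1ccccn1)[C:2](C)=[O:3]`.

The step drawn here, read from left to right, is a 1,5-shift of a silyl group between the two oxygens of a silyl enol ether of a 1,3-dicarbonyl compound.

What does the reactant hold? C1 stands between two carbons, C2 and C4, and it bears the pyridine ring through the ring carbon next to the ring nitrogen. C1 is double-bonded to C2, and C2 also bears the methyl group and O3. O3 links C2 to Si7, and Si7 carries three hydrogens. On the other side of C1 sits C4, a carbonyl carbon: it is double-bonded to O6 and bears the ethyl group. So the reactant has one free carbonyl oxygen, O6, and one silylated oxygen, O3, on the two carbons attached to C1.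

Which bonds change? Si7 is the one atom that changes partner: O6-Si7 forms and O3-Si7 breaks. Four further bonds change their order. C1-C2 drops to a single bond and C4-C1 rises to a double bond. C2-O3 rises to a double bond, and O6-C4 drops to a single bond. No bond of the pyridine ring, the ethyl group or the methyl group stands among these changes.

What is new in the product? C4 now bears the silylated oxygen beside the ethyl group, and C2 is now a carbonyl carbon bearing the methyl group.

Gas phase, electronic energies, barriers from the reactant at its lowest located minimum; the geometries come from B3LYP-D3(BJ)/def2-SVP. This step's barrier reads 5.7 kcal/mol at M06-2X/def2-TZVP and 4.9 kcal/mol at ωB97M-V/def2-TZVP, a move by -0.8 kcal/mol. Eight of ten of the 49 steps of its class computed alike show a move between -1.9 kcal/mol and -0.8 kcal/mol, with a median of -1.4 kcal/mol: this step lies at the upper edge of that span. In eight of ten or more of these steps the class's median, added to the barrier at M06-2X/def2-TZVP, gave the barrier at ωB97M-V/def2-TZVP to within 0.6 kcal/mol: on a next step of the class computed alike allow for that much. On this step itself 5.7 kcal/mol with the median added gives 4.3 kcal/mol, 0.6 kcal/mol from the 4.9 kcal/mol at ωB97M-V/def2-TZVP: within that allowance.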